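Notes to self on the cage closure of `O[C:6]1=[CH:2]O[C:8](O)=[CH:5]C1` to `O[C@@]12C[C@@H]1[C@]1(O)O[C@H]21`. On seeing the structures, the forecaster thought of two separate ring double bonds closing onto each other to make a four-membered carbon ring.

What the drawing shows. The reactant is a six-membered ring. C8 and C5 share one double bond, C6 and C2 share the other. A methylene group links C5 to C6, and the ring oxygen links C8 to C2. C8 and C6 each carry a hydroxyl group. With labels the step is `O[C:8]1=[CH:5]C[C:6](O)=[CH:2]O1>>O[C@@:8]12O[C@@H:2]1[C@:6]1(O)C[C@H:5]21`. Two bonds form: C8-C2 closes across the oxygen bridge, and C6-C5 closes across the methylene bridge. C8-C5 drops to a single bond. C6-C2 drops to a single bond. In the product the new four-membered ring shares one edge with a three-membered carbon ring and the opposite edge with a three-membered ring that holds the oxygen.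

Now the forecast, retold briefly. The forecaster reasoned that the two double bonds are not conjugated with each other, so their thermal union should be a forbidden one. It reasoned that such a union would have to pass through a heavily distorted geometry with radical-like character. The forecaster argued that the fused small rings would make the product costly in energy, so the step should run against the energy. From this the forecaster concluded that the transition state would look like the cage and would be late. The forecaster thought the two hydroxyl groups would give no useful polarisation, and it reasoned that they would do little for the barrier. The barrier was expected to be that of a forbidden alkene pairing, and the forecaster thought the cage would push it up further. For the geometry, the forecaster judged the two new bonds to be unequal. It expected both to be already short at the transition state, and it guessed C6-C5 to be the shorter of the two.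

On to the calculation, geometry before energies. The reacting atoms form a ring of four atoms at the saddle point, which has a single imaginary frequency of 733i cm-1. The bond across the oxygen bridge: the optimised saddle point has a C8-C2 distance of 1.89 Å at the transition state. The forecast of 2.15 Å for C8-C2 is 0.26 Å longer than the calculated value. For reference, the same pair of atoms ends at a C8-C2 distance of 1.46 Å at the product end of the path. Then the bond across the methylene bridge, where I find a C6-C5 distance of 1.57 Å at the transition state. On this length, the forecast of 2.05 Å for C6-C5 is 0.48 Å longer than the calculated value. In the cage itself this contact reaches a C6-C5 distance of 1.53 Å at the product end of the path.

How far along are the bonds? A convention to fix before I use it: the bond orders are of Wiberg's kind, in the IAO basis and the charges are IAO charges, at B3LYP-D3(BJ)/def2-SVP. The saddle point shows C8-C2 with a bond order of 0.38 at the transition state and C6-C5 with a bond order of 0.79. The two former double bonds appear as C8-C5 with a bond order of 1.03 and C6-C2 with a bond order of 0.98. As progress, C8-C2 stands at 39% of its change in bond order, while C6-C5 stands at 86% of its change in bond order. On average the two forming bonds stand at 63% of their change in bond order. The motion over the top is worth noting as well: of the stretching of the two forming bonds in the imaginary mode, C8-C2 makes up 94%. On the sequence, along the path C6-C5 changes before C8-C2, and along the path the bonds change in one stage. Where the saddle point sits on the path: the blind forecast that the transition state would be late holds: this is a late transition state.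

Charges, each beside its reactant value. C8 goes from a charge of 0.38 e on C8 at the reactant end of the path to a charge of 0.56 e on C8 at the transition state. C2 goes from a charge of -0.07 e on C2 at the reactant end of the path to a charge of -0.35 e on C2 at the transition state.

Finally the energies. Convention, stated one time for these notes: barriers are counted from the minimum at the reactant end of the path; unless something else is named they are given in electronic energy, in the gas phase, at ωB97M-V/def2-TZVP//B3LYP-D3(BJ)/def2-SVP. The two ends of the path are separated by a 58.0 kcal/mol reaction energy in electronic energy between the minima at the two ends of the path at ωB97M-V/def2-TZVP//B3LYP-D3(BJ)/def2-SVP in the gas phase. For the climb I noted three levels. The geometry level itself yields a barrier of 91.5 kcal/mol in electronic energy above the minimum at the reactant end of the path at B3LYP-D3(BJ)/def2-SVP in the gas phase. A single point on the same geometries yields a barrier of 86.4 kcal/mol in electronic energy above the minimum at the reactant end of the path at M06-2X/def2-TZVP//B3LYP-D3(BJ)/def2-SVP in the gas phase. The value I keep as reference is a barrier of 84.6 kcal/mol in electronic energy above the minimum at the reactant end of the path at ωB97M-V/def2-TZVP//B3LYP-D3(BJ)/def2-SVP in the gas phase. The blind forecast of 75.0 kcal/mol for the barrier in electronic energy above the minimum at the reactant end of the path at ωB97M-V/def2-TZVP//B3LYP-D3(BJ)/def2-SVP in the gas phase lies 9.6 kcal/mol under the calculated value.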